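`C[S@:8](=O)[O:4][CH2:2][C:1](c1cccc(C#N)c1)=[CH2:5]>>C[S:8](=O)([CH2:5][C:1](c1cccc(C#N)c1)=[CH2:2])=[O:4]`

`C[Si](C)(C)[C:1](=[CH2:5])[CH2:2][O:4][S@@:8](C)=O>>C[Si](C)(C)[C:1]([CH2:5][S:8](C)(=O)=[O:4])=[CH2:2]`

Read from left to right, both reactions drawn here are of one class: each is a [2,3] rearrangement of an allyl sulfinate to an allyl sulfone.

The reacting skeleton is common to the 3-cyanophenyl member and the trimethylsilyl member. Sulfur S8 bears a methyl group and a doubly bonded oxygen, and it is joined through O4 to the methylene carbon C2. C2 is bonded to C1, and C1 is joined by a double bond to the terminal methylene carbon C5. In both reactions, C5-S8 forms and C2-O4 breaks in the same step. Along the same path, C5-C1 drops to a single bond, C1-C2 rises to a double bond and O4-S8 rises to a double bond. At the transition state, the reacting atoms C5, C1, C2, O4 and S8 form a ring of five atoms.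

The one group that is changed sits on C1. In the 3-cyanophenyl member, C1 is bonded to a carbon of a benzene ring, and the cyano group stands at the third ring position, counted from that carbon. In the trimethylsilyl member, C1 is bonded to a silicon atom carrying three methyl groups. C1 is the middle carbon of the allyl unit: it neither gains nor loses a neighbour, and it is directly bonded to both C2 and C5. Each product is an allyl sulfone in which S8 bears the methyl group, two oxygens and C5, with C2 now the terminal methylene carbon.

At 1.0 kcal/mol or less a gap counts as too close to call; the two barriers have the same kind of zero: the reactant at its lowest located minimum; the geometries come from B3LYP-D3(BJ)/def2-SVP for both levels; the kind of energy and the medium stay the same throughout: electronic energy, in the gas phase.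

The barriers at B3LYP-D3(BJ)/def2-SVP are 35.8 kcal/mol for the 3-cyanophenyl member and 33.7 kcal/mol for the trimethylsilyl member; between the two lies a gap of 2.1 kcal/mol, the trimethylsilyl member being the lower.

For the 3-cyanophenyl member the barrier at B3LYP-D3(BJ)/def2-TZVP is 28.3 kcal/mol, for the trimethylsilyl member it is 27.0 kcal/mol; the gap is 1.3 kcal/mol, and the lower barrier is the trimethylsilyl member's.

From B3LYP-D3(BJ)/def2-SVP to B3LYP-D3(BJ)/def2-TZVP the 3-cyanophenyl member's barrier moves by -7.5 kcal/mol and the trimethylsilyl member's by -6.7 kcal/mol; taken as the trimethylsilyl member's barrier less the 3-cyanophenyl member's, the gap is -2.1 kcal/mol at B3LYP-D3(BJ)/def2-SVP and -1.3 kcal/mol at B3LYP-D3(BJ)/def2-TZVP, a move of 0.8 kcal/mol.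

Taking the counted pairs of the class together, 69 pairs of 54 reactions, a gap moves by 0.7 kcal/mol in the median where a barrier moves by 6.5 kcal/mol (sizes alone), and by 1.1 kcal/mol or less in eight pairs of ten; where the gap is called at B3LYP-D3(BJ)/def2-SVP, in 43 pairs, the order holds at B3LYP-D3(BJ)/def2-TZVP in 33, turns in none and is too close to call in 10; this pair is among those counted.

As for a further pair of this class, the gap at B3LYP-D3(BJ)/def2-SVP carries over to B3LYP-D3(BJ)/def2-TZVP as it is, within 1.1 kcal/mol in eight cases of ten; the barriers themselves move at least twice as far: 6.5 kcal/mol in the median against 0.7 kcal/mol; the 1.1 kcal/mol comes from the spread of the gaps' moves and says nothing of the error of either level.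

Here the gap moves by 0.8 kcal/mol, which is within the allowance of 1.1 kcal/mol; the order of the two holds, with the trimethylsilyl member the lower at B3LYP-D3(BJ)/def2-SVP as at B3LYP-D3(BJ)/def2-TZVP.

How often such an estimate holds was counted on some computed cases of the class; for further cases it may hold less often.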